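The bonds to be made and changed in `N[c:9]1o[cH:8][c:6](N)[cH:7]1>>N[C@@:9]12O[C@@H:8]1[C:6](N)=[CH:7]2` are C9-C8, C9-C7, C6-C7 and C6-C8. The bonds that change in this step: a carbon-carbon bond forms, an aromatic carbon-carbon bond becomes a double bond, two aromatic carbon-carbon bonds become single bonds and two aromatic carbon-oxygen bonds become single bonds; the members of its class, steps that start from one molecule, drawn from a public data set and recomputed here, share this pattern. The sorting looks at the changing bonds and at which of them share an atom, at nothing beyond in the molecule; the members hold up to 10 non-hydrogen atoms. The reactant is a furan that carries two amino groups. Its five-membered ring runs from C9 through the ring oxygen to C8, then on to C6 and C7, and closes back at C9. C9 stands between the oxygen and C7 and bears one amino group. C6 stands between C8 and C7 and bears the other. C8 and C7 each bear one hydrogen. C9 and C8 are the two carbons bonded to the oxygen, and no bond joins them directly in the reactant. C9-C8 forms across the ring. C6-C7 rises to a double bond, while C9-C7 drops to a single bond and C6-C8 drops to a single bond. The product has two rings that share C9-C8: a three-membered ring of C9, C8 and the oxygen, and a four-membered carbon ring of C9, C8, C6 and C7 that holds the double bond. C9 now bears its amino group, the oxygen, C7 and C8, and C8 bears its hydrogen, the oxygen, C6 and C9. At the ends of the double bond, C6 bears the second amino group and C7 a hydrogen. B3LYP-D3(BJ)/def2-SVP for energies, geometries and harmonic frequencies alike, an ideal gas at 298.15 K and 1 atm; in this class one molecule passes through the saddle point, and barriers count from the minimum at the reactant end of the path. A free energy of activation holds more than the electronic barrier: the changes in zero-point energy and thermal enthalpy, and the entropy change times minus the temperature. This step has an electronic barrier of 77.2 kcal/mol; in free energy it stands at 74.7 kcal/mol: a correction of -2.5 kcal/mol. The class is counted over 57 steps: their median correction is -2.7 kcal/mol, and four in five of them fall between -3.5 kcal/mol and -1.8 kcal/mol; the step told here lies inside that range. With 2.7 kcal/mol taken off, the electronic barrier met the barrier in free energy within 0.9 kcal/mol in at least four of five counted steps; the same serves for a further step of the class. The rule's answer for this step is 74.5 kcal/mol, the calculated barrier 74.7 kcal/mol; they part by 0.2 kcal/mol: inside the margin.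

How often such an estimate holds was counted on some computed cases of the class; for further cases it may hold less often.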